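Before any number is quoted, what do the drawn structures themselves say? The reactant is `C[Si](C)(C)O[C:2](=[CH2:8])[O:4][CH2:3]/[CH:1]=[CH:9]/Cl`. C2 carries the silyloxy group, the terminal methylene C8 and the ether oxygen O4. O4 is tied to the methylene C3, C3 to C1, and C1 to C9, which bears the chlorine. The product is `C[Si](C)(C)O[C:2]([CH2:8][C@@H:9](Cl)[CH:1]=[CH2:3])=[O:4]`.

Which bonds have to change? C8-C9 forms and O4-C3 breaks. C2-O4 rises to a double bond, and so does C3-C1. C8-C2 drops to a single bond, and so does C1-C9. The chlorine ends on a carbon with four different neighbours, next to a vinyl group, and C2 ends as the carbonyl carbon of a silyl ester. At the transition state the reacting atoms form a ring of six atoms, a chair.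

How high is the barrier? A sceptic asks back: which energy, counted from where, by which method? A convention has to be fixed at this point: unless something else is named, an energy here is an electronic energy at ωB97M-V/def2-TZVP on geometries from B3LYP-D3(BJ)/def2-SVP in the gas phase, and a barrier is counted from the reactant at its lowest located minimum. Under that convention the saddle point stands at a barrier of 25.8 kcal/mol in electronic energy above the reactant at its lowest located minimum at ωB97M-V/def2-TZVP//B3LYP-D3(BJ)/def2-SVP in the gas phase.

Is that the only number this one saddle point can carry? What do other methods return on the very same geometries? Side by side, with the saddle point and the minima on both sides kept as optimised at B3LYP-D3(BJ)/def2-SVP, the barrier in electronic energy above the reactant at its lowest located minimum in the gas phase comes to 20.9 kcal/mol at B3LYP-D3(BJ)/def2-SVP, 26.6 kcal/mol at M06-2X/def2-TZVP, 23.8 kcal/mol at PBE0-D3(BJ)/def2-SVP and 25.8 kcal/mol at ωB97M-V/def2-TZVP.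

How large is each step away from the method that supplied the geometries? For one hybrid in the same small basis, set against B3LYP-D3(BJ)/def2-SVP, PBE0-D3(BJ)/def2-SVP//B3LYP-D3(BJ)/def2-SVP raises the barrier, counted from the reactant at its lowest located minimum, by 2.9 kcal/mol, both in electronic energy in the gas phase. For the other functional, set against B3LYP-D3(BJ)/def2-SVP, M06-2X/def2-TZVP//B3LYP-D3(BJ)/def2-SVP raises the barrier, counted from the reactant at its lowest located minimum, by 5.7 kcal/mol, both in electronic energy in the gas phase.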